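Student: How do I think my way through this step, `CC(=O)[C:1]#[N+:3][O-:5].c1coc([C:8]#[N:2])n1>>CC(=O)[c:1]1[n:3][o:5][c:8](-c2ncco2)[n:2]1`?

Tutor: Begin with the frontier orbitals of the two molecules, and give them names: partner A is `CC(=O)[C:1]#[N+:3][O-:5]`, which bears C1, N3 and O5, and partner B is `[N:2]#[C:8]c1ncco1`, which bears N2 and C8. Partner A has the HOMO of partner A at -7.6 eV at B3LYP-D3(BJ)/def2-SVP and the LUMO of partner A at -2.3 eV at B3LYP-D3(BJ)/def2-SVP. Partner B has the HOMO of partner B at -7.7 eV at B3LYP-D3(BJ)/def2-SVP and the LUMO of partner B at -2.0 eV at B3LYP-D3(BJ)/def2-SVP. Which filled orbital sits closer to which empty one? Crossing the two partners, the gap from the HOMO of partner A to the LUMO of partner B at B3LYP-D3(BJ)/def2-SVP, 5.6 eV, and the gap from the HOMO of partner B to the LUMO of partner A at B3LYP-D3(BJ)/def2-SVP, 5.4 eV, are about the same.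

Now look at the drawing. As drawn, from left to right, this step is a 1,3-dipolar cycloaddition of a nitrile oxide to a nitrile. Two bonds must form, C1-N2 and O5-C8. The product's ring holds five atoms: C1, N3, O5, C8 and N2. C1 bears the acetyl group, and C8 bears an oxazole ring. C1-N3 and N2-C8 are both drawn as triple bonds in the partners. Three questions are open. Does any intermediate lie between the two ends of the path? How long are the new contacts at the saddle point? How far has each bond changed there?

For the path as a whole, the path has a single stage. The saddle point has lengths of 2.01 Å for C1-N2 and 2.28 Å for O5-C8 at the transition state. The path ends with C1-N2 at 1.37 Å at the product end of the path and O5-C8 at 1.35 Å.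

To measure progress, we need a definition: by bond order is meant the Wiberg bond order in the IAO basis, by charge the IAO charge, at B3LYP-D3(BJ)/def2-SVP. The transition state has a bond order of 0.33 for C1-N2 at the transition state and a bond order of 0.20 for O5-C8. Put on a scale, C1-N2 has covered 27% of the way to its product bond order, and O5-C8 has covered 17% of the way to its product bond order. Along the path O5-C8 lags behind C1-N2. The two forming bonds have made 22% of their change in bond order on average at the transition state, and the saddle point is early. What about the bonds already present? The transition state holds a bond order of 1.43 for N3-O5 at the transition state, a bond order of 2.04 for C1-N3 and a bond order of 2.55 for N2-C8.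

Does charge shift on the atoms of the new bond to nitrogen? The path starts with C1 with a charge of -0.05 e at the reactant end of the path, and the saddle point has C1 with a charge of 0.05 e at the transition state. The same two points give N2 with a charge of -0.21 e at the reactant end of the path and N2 with a charge of -0.22 e at the transition state.

Next comes the cost of all this. Energies are given in electronic energy at ωB97M-V/def2-TZVP//B3LYP-D3(BJ)/def2-SVP in the gas phase, unless something else is named, and a barrier is counted from the separated molecules. What does it take to bend each molecule into shape? The calculation finds 20.0 kcal/mol of electronic energy to distort partner A into its transition-state shape at B3LYP-D3(BJ)/def2-SVP in the gas phase. Partner B takes 3.4 kcal/mol of electronic energy to distort partner B into its transition-state shape at B3LYP-D3(BJ)/def2-SVP in the gas phase. Set against these stands an electronic interaction energy of -14.4 kcal/mol between the two distorted partners at the transition state at B3LYP-D3(BJ)/def2-SVP in the gas phase. The 20.0 kcal/mol of electronic energy to distort partner A, the 3.4 kcal/mol of electronic energy to distort partner B and the electronic interaction energy of -14.4 kcal/mol between them add up to the barrier of 9.0 kcal/mol in electronic energy above the separated molecules at B3LYP-D3(BJ)/def2-SVP in the gas phase.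

How high is the climb on the energies named for this walk-through? The step has to pass a barrier in electronic energy above the separated molecules at ωB97M-V/def2-TZVP//B3LYP-D3(BJ)/def2-SVP in the gas phase that comes to 12.6 kcal/mol. And where does it end? The step closes with a reaction energy of -61.1 kcal/mol in electronic energy between the separate, relaxed molecules of the two sides at ωB97M-V/def2-TZVP//B3LYP-D3(BJ)/def2-SVP in the gas phase.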